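`N[CH:2]=[O:6].N/[CH:5]=[CH:3]/O`

The bonds to be made are C2-C3 and O6-C5, and you read them off this drawing: `N[CH:2]=[O:6].N/[CH:5]=[CH:3]/O>>N[CH:2]1[O:6][CH:5](N)[CH:3]1O`. A class here gathers steps in which the same bonds change; in this step a carbon-carbon bond forms, a carbon-oxygen bond forms, a carbon-carbon double bond becomes a single bond and a carbon-oxygen double bond becomes a single bond; its fellow members are steps that start from two molecules, from a public data set, recomputed here. The class takes in which changing bonds share an atom and leaves out all else in a structure; in size the members go up to 10 non-hydrogen atoms.

What are the two molecules? On the left stands formamide, with C2 double-bonded to O6; C2 also carries the amino group and one hydrogen, and O6 carries nothing further. Its partner is an aminoethenol, in which C3 and C5 share the double bond. C5 carries an amino group and one hydrogen, and C3 carries a hydroxyl group and one hydrogen.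

Which atom meets which? C2-C3 forms between the carbonyl carbon and the carbon with the hydroxyl group. O6-C5 forms between the carbonyl oxygen and the carbon with the amino group of the partner. Does any bond break in the drawing? None does: C3-C5 drops to a single bond, and C2-O6 drops to a single bond. At the saddle point, C2, C3, C5 and O6 form a ring of four atoms.

What is new in the product? It is an oxetane, a four-membered ring of O6 and three carbons. O6 now bears two carbons, C2 and C5, and each of these keeps its amino group and its hydrogen, while C3 links them and bears the hydroxyl group.

The two barriers are taken from the separated molecules; one level serves throughout, B3LYP-D3(BJ)/def2-SVP, for geometries and harmonic frequencies too; free energies are for ideal gases at 1 atm each, 298.15 K; in this class two molecules meet at the saddle point. The Gibbs free energy of activation is the electronic barrier plus the changes in zero-point energy and thermal enthalpy, plus the entropy term, which is minus the temperature times the change in entropy. The electronic barrier of this step, 40.8 kcal/mol, becomes 54.4 kcal/mol in free energy: the correction amounts to +13.6 kcal/mol. +13.5 kcal/mol is the entropy term by itself: where two molecules moved and turned freely, one unit does so at the saddle point, and the rest has become vibration. Over 181 counted steps of the class: a median correction of +13.7 kcal/mol, +12.1 kcal/mol to +15.3 kcal/mol for four in five; this step's correction lies inside that range. With 13.7 kcal/mol added, the electronic barrier met the barrier in free energy within 1.6 kcal/mol in at least four of five counted steps; the same serves for a further step of the class. The rule's answer for this step is 54.5 kcal/mol, the calculated barrier 54.4 kcal/mol; they part by 0.1 kcal/mol: inside the margin.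

How often such an estimate holds was counted on some computed cases of the class; for further cases it may hold less often.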